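On the left of `C[Si:2](C)(C)[O:6]/[CH:1]=[CH:9]\[C:7](c1ccccn1)=[O:3]>>C[Si:2](C)(C)[O:3]/[C:7](c1ccccn1)=[CH:9]\[CH:1]=[O:6]`, a trimethylsilyl group sits on O6, and a pyridine ring sits on C7, bound through the ring carbon next to its nitrogen. The step drawn here, read from left to right, is a 1,5-shift of a silyl group between the two oxygens of a silyl enol ether of a 1,3-dicarbonyl compound.

How is the reactant built? Its backbone is a chain of five heavy atoms: O6, C1, C9, C7 and O3. Si2 carries three methyl groups and is bound to O6. O6 is bound to C1, which bears one hydrogen. C1 is joined by a double bond to C9, which also bears one hydrogen. C9 is joined by a single bond to C7, the carbonyl carbon of a ketone, and O3 is the carbonyl oxygen, with no silicon on it. As drawn, O6 and C7 stand cis across the double bond C9-C1.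

Which bonds change? O3-Si2 forms and O6-Si2 breaks, which carries Si2 with its three methyl groups from O6 to O3. The other four bonds that change lie along the chain. C7-C9 rises to a double bond and C9-C1 drops to a single bond. C1-O6 rises to a double bond and O3-C7 drops to a single bond.

What is new in the product? In `C[Si:2](C)(C)[O:3]/[C:7](=[CH:9]\[CH:1]=[O:6])c1ccccn1`, O3 bears the silicon, and C7 bears O3, the pyridine ring and a double bond to C9. C1 with its hydrogen is now an aldehyde carbon, and O6 is its carbonyl oxygen. As drawn, O3 and C1 stand cis across C7-C9.

What stays untouched? The pyridine ring, the three methyl groups and the hydrogens on C1 and C9 stand in both structures as they were.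

Counted from the reactant at its lowest located minimum: electronic energies, gas phase, geometries from B3LYP-D3(BJ)/def2-SVP throughout.

From B3LYP-D3(BJ)/def2-SVP to B3LYP-D3(BJ)/def2-TZVP this step's barrier goes from 11.1 kcal/mol to 12.2 kcal/mol: by +1.1 kcal/mol.

Over 100 steps of the class, computed alike, that change has a median of +0.7 kcal/mol; its middle eight tenths run from +0.2 kcal/mol to +1.4 kcal/mol: this step lies inside that span.

What to allow for on a next step of this class computed alike: 0.7 kcal/mol around the barrier at B3LYP-D3(BJ)/def2-SVP with the class's median added, as in eight of ten or more of these steps.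

For this step too the sum came within the allowance: 11.8 kcal/mol, 0.4 kcal/mol from its barrier at B3LYP-D3(BJ)/def2-TZVP; taken as it is, the barrier at B3LYP-D3(BJ)/def2-SVP misses that at B3LYP-D3(BJ)/def2-TZVP by 1.1 kcal/mol; this step is one of the 100 steps counted.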